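The question: how far along its path does the saddle point of this step lie, how does that go with the reaction energy within its class and from class to class, and does this step go with its class?

The groups on and next to the reacting atoms can be read off the drawn reaction: `C[C:6]#[N+:1][N-:8][C:4](c1cc(F)cc(F)c1)=[O:5]>>C[c:6]1[n:1][n:8][c:4](-c2cc(F)cc(F)c2)[o:5]1`. The step drawn here, read from left to right, is a ring closure of an N-acyl nitrile imine to a 1,3,4-oxadiazole.

The reactant `C[C:6]#[N+:1][N-:8][C:4](=[O:5])c1cc(F)cc(F)c1` holds an open chain of five labelled atoms, running C6, N1, N8, C4, O5. At one end of the chain stands C6, which carries a methyl group and is drawn with a triple bond to N1. That methyl group is the one substituent on C6. N1 bears the formal positive charge and N8 the formal negative charge, and neither nitrogen carries a substituent outside the chain. N8 is bonded to C4, the carbonyl carbon. C4 carries the aryl group of the molecule, a phenyl ring with fluorine atoms at its two meta positions. O5, the carbonyl oxygen, is drawn with a double bond to C4 and stands at the other end of the chain. None of the five labelled atoms bears a hydrogen.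

As drawn, C6 and O5 stand four bonds apart along the chain. They are its two ends, so a new bond between them closes a ring. C6-O5 is the one bond that forms, and no bond breaks. The remaining changes lie inside the chain. C4-O5 drops to a single bond. N8-C4 rises to a double bond. C6-N1, drawn triple in the reactant, drops to a double bond.

The product `C[c:6]1[n:1][n:8][c:4](-c2cc(F)cc(F)c2)[o:5]1` is a five-membered ring of two carbons, two nitrogens and one oxygen, and it is drawn with no formal charge on any atom. In that ring O5 stands between C4 and C6, and N1 and N8 are neighbours. The methyl group stays on C6 and the aryl group stays on C4. Reactant and product hold the same atoms, so the step is an isomerisation of one molecule.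

Energies are electronic, at B3LYP-D3(BJ)/def2-SVP in the gas phase, counted from the minimum at the reactant end of the path; how far a bond has come means the share made of its change in Wiberg bond order between the path's two ends. This step's barrier is 7.2 kcal/mol and its reaction energy -31.0 kcal/mol. At the saddle point C6-O5 measures 2.30 Å (bond order 0.21). The 97 steps of its class, computed alike, have a median of 16% for how far the forming bond has come at the saddle point, and eight of ten lie between 15% and 17%; here it is 16%: this step lies at that median. Up to a reaction energy of -31.8 kcal/mol, their median, these steps make up the more downhill half, with saddle points at a median of 16%; the other half at 16%: within a point of each other: in this class the two halves do not part; this step is of the less downhill half. Three classes, computed alike and ordered by their median reaction energies, each with that median and, behind it, the median of how far the bonds have come at its saddle points: a 1,3-dipolar cycloaddition of an azomethine ylide to an alkene, 259 steps: -43.0 kcal/mol, 27%; this step's class, 97 steps: -31.8 kcal/mol, 16%; a retro-Diels-Alder loss of carbon dioxide from the bicyclic adduct of a 2-pyrone and an alkene, 59 steps: -8.5 kcal/mol, 54%. Eight of ten or more of the steps of this step's class keep within one point of its median; allow for as much on a next step of the class. With the geometries unchanged, a better level, ωB97M-V/def2-TZVP, gives this step a reaction energy of -39.1 kcal/mol. At ωB97M-V/def2-TZVP the median reaction energy for this step's class would be about -41 kcal/mol in place of -31.8 kcal/mol. At ωB97M-V/def2-TZVP the median reaction energy for the 1,3-dipolar cycloaddition of an azomethine ylide to an alkene would be about -52 kcal/mol in place of -43.0 kcal/mol.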